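What the forecaster had was the drawn step, the list of bonds that change, the level and the medium; no energy, length or charge of the calculation was in view. The step as drawn is `[CH:3]#[N+:1][S-:8].CO[C:6]1=[CH:4]CCCC1=O>>CO[C@:6]12C(=O)CCC[C@H:4]1[S:8][N:1]=[CH:3]2`. The step drawn here, read from left to right, is a 1,3-dipolar cycloaddition of a nitrile sulfide to an alkene. Partner A is `[CH:3]#[N+:1][S-:8]`, which bears N1, C3 and S8, and partner B is `CO[C:6]1=[CH:4]CCCC1=O`, which bears C4 and C6.

What can be read off the drawing? Partner B is a six-membered ring with a ketone carbonyl and a ring double bond. That double bond is C6-C4; C6 carries the methoxy group and is joined to the carbonyl carbon, and C4 carries a hydrogen. In partner A, C3 is triple-bonded to N1, which carries S8. Two bonds form, C3-C6 and S8-C4. C3-N1 drops to a double bond and C6-C4 drops to a single bond.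

The forecaster reasoned that S8 would act as the nucleophilic end of the dipole and C3 as the electrophilic end. C4 should be the site activated by conjugation with the carbonyl, and C6, the forecaster thought, should gain electron density from the methoxy oxygen; the second point is probably mistaken, since that oxygen donates mainly to the far carbon, C4. S8-C4 was expected to be well on its way at the saddle point, since sulfur is large and soft and its attack on C4 should be the favoured interaction. C3-C6 should stay noticeably long, because C6 would be becoming a quaternary centre and the electronic match there should be weaker. The forecaster judged that a reactive dipole and a good acceptor would keep the barrier down, and that the substituted C6 and the lost conjugation of the enone would push it up somewhat. The forecaster concluded that both bonds would still be long at the saddle point, and that the transition state would lie early on the path.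

What has to be known to test any of this? The number of stages comes before anything else. The path has a single stage.

Then the contacts themselves: how long is the new carbon-carbon link at the saddle point? Set against C3-C6 at 1.54 Å at the product end of the path, the optimised structure has C3-C6 at 2.32 Å at the transition state. The forecast of 2.45 Å for C3-C6 was 0.13 Å too long, which counts as a hit.

And the sulfur end? Set against S8-C4 at 1.86 Å at the product end of the path, the same structure has S8-C4 at 2.60 Å at the transition state. For this contact, the forecast of 2.35 Å for S8-C4 was 0.25 Å too short.

A length is one measure of a contact; the bond order is a second. The bond orders are of Wiberg's kind, in the IAO basis and the charges are IAO charges, at B3LYP-D3(BJ)/def2-SVP. The forming bonds stand at C3-C6 with a bond order of 0.25 at the transition state and S8-C4 with a bond order of 0.32. Of the bonds drawn as multiple, the saddle point retains C3-N1 with a bond order of 2.21 and C6-C4 with a bond order of 1.43.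

How far have the new bonds come? C3-C6 has covered 26% of the way to its product bond order, and S8-C4 has covered 34% of the way to its product bond order. On average the two forming bonds stand at 30% of their change in bond order. On the place of the saddle point along the path, the blind forecast that the transition state would be early holds: the saddle point is early.

Which atoms change their charge on the way there? For sulfur, the calculation sets S8 with a charge of -0.11 e at the reactant end of the path beside S8 with a charge of 0.07 e at the transition state. The carbon of partner A has C3 with a charge of -0.03 e at the reactant end of the path and C3 with a charge of -0.07 e at the transition state.

What does it cost to bring the partners into this shape? Here an energy has to be named, and its terms with it. Energies are given in electronic energy at ωB97M-V/def2-TZVP//B3LYP-D3(BJ)/def2-SVP in the gas phase, unless something else is named, and a barrier is counted from the complex of the two partners. Split by partner, the electronic distortion energy of partner B at B3LYP-D3(BJ)/def2-SVP in the gas phase, 7.7 kcal/mol, is smaller than that of partner A, 17.3 kcal/mol. The 17.3 kcal/mol of electronic energy to distort partner A, the 7.7 kcal/mol of electronic energy to distort partner B and the electronic interaction energy of -20.0 kcal/mol between them add up to the barrier of 5.0 kcal/mol in electronic energy above the separated molecules at B3LYP-D3(BJ)/def2-SVP in the gas phase.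

Does a surrounding continuum matter to that count? Going from the gas phase to the SMD (solvation model based on density) continuum model of toluene at B3LYP-D3(BJ)/def2-SVP, in electronic energy, raises the barrier, counted from the separated molecules, by 3.1 kcal/mol. For the other medium, going from the gas phase to the SMD (solvation model based on density) continuum model of acetonitrile at B3LYP-D3(BJ)/def2-SVP, in electronic energy, raises the barrier, counted from the separated molecules, by 4.9 kcal/mol.

Next, the two ends of the path: the calculation has a reaction energy in electronic energy between the minima at the two ends of the path at ωB97M-V/def2-TZVP//B3LYP-D3(BJ)/def2-SVP in the gas phase that comes to -38.6 kcal/mol.

What remains is the climb itself, and the calculation gives a barrier in electronic energy above the complex of the two partners at ωB97M-V/def2-TZVP//B3LYP-D3(BJ)/def2-SVP in the gas phase that comes to 15.8 kcal/mol. The blind forecast of 14.0 kcal/mol for the barrier in electronic energy above the complex of the two partners at ωB97M-V/def2-TZVP//B3LYP-D3(BJ)/def2-SVP in the gas phase was 1.8 kcal/mol too low, which counts as a hit.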